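`CC(=O)[CH:2]=[N+:5]=[N-:9].COC(=O)C[C:6]#[CH:3]>>COC(=O)C[C:6]1=[CH:3][N:9]=[N:5][C@H:2]1C(C)=O`

`C[CH:2]=[N+:5]=[N-:9].COC(=O)C[C:6]#[CH:3]>>COC(=O)C[C:6]1=[CH:3][N:9]=[N:5][C@@H:2]1C`

One class holds both reactions shown: taken from left to right as drawn, either one is a 1,3-dipolar cycloaddition of a diazo compound to an alkyne.

Both the acetyl member and the methyl member have the same alkyne on the left-hand side, with hydrogen on C3 and, on C6, a methylene group carrying the ester group. Beside this alkyne stands, in each member, a diazo compound whose chain runs C2, N5, N9, with a formal positive charge on N5 and a formal negative charge on N9. The right-hand side of each member is one molecule, with a ring of the five atoms C2, N5, N9, C3 and C6, and it carries no formal charges. Two bonds stand on the right-hand side that the left-hand side lacks: C2-C6 and N9-C3. No bond between these atoms is gone. C2-N5 drops to a single bond, and C6-C3, a triple bond on the left-hand side, is a double bond on the right-hand side. The one group that is changed is the group on C2: an acetyl group in the acetyl member, a methyl group in the methyl member. On each side it sits on C2, an atom whose bonds change; on the right-hand side C2 is the ring carbon between N5 and C6.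

The four numbers rest on the structures optimised at B3LYP-D3(BJ)/def2-SVP; which member has the lower, that is the more negative, reaction energy is said only for differences above 1.0 kcal/mol; one definition serves both members: right-hand side less left-hand side, taken between the separate, relaxed molecules of the two sides; only the level changes; the reaction energies stay electronic and in the gas phase.

For the reaction energy at B3LYP-D3(BJ)/def2-SVP the calculation returns -52.0 kcal/mol for the acetyl member and -59.0 kcal/mol for the methyl member: the methyl member is lower in reaction energy by 7.0 kcal/mol.

At B3LYP-D3(BJ)/def2-TZVP, -44.8 kcal/mol is computed as the reaction energy of the acetyl member, -53.6 kcal/mol as that of the methyl member; the methyl member's reaction energy is the lower of the two, by 8.8 kcal/mol.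

Subtracting the acetyl member's reaction energy from the methyl member's gives the energy of a formal exchange: the methyl member's reaction forwards, the acetyl member's backwards.

The acetyl member's reaction energy shifts by +7.2 kcal/mol between B3LYP-D3(BJ)/def2-SVP and B3LYP-D3(BJ)/def2-TZVP; the methyl member's shifts by +5.4 kcal/mol; the difference was -7.0 kcal/mol and becomes -8.8 kcal/mol: a change of 1.8 kcal/mol.

In this class, where 329 pairs of 315 reactions are counted, a reaction energy shifts by 5.2 kcal/mol in the median, a difference by 0.6 kcal/mol (sizes only); eight in ten differences change by 1.2 kcal/mol at most; 261 pairs can be ranked at B3LYP-D3(BJ)/def2-SVP, and at B3LYP-D3(BJ)/def2-TZVP the ranking is unchanged in 228, reversed in 3 and lost, as too close, in 30; this pair was itself counted.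

In the case of one more pair from this class, estimate the difference at B3LYP-D3(BJ)/def2-TZVP by the one at B3LYP-D3(BJ)/def2-SVP; eight times out of ten the two lie within 1.2 kcal/mol; the lower member stays the lower in 228 of 261 pairs that can be ranked; single reaction energies are shifted at least twice as much, 5.2 kcal/mol against 0.6 kcal/mol in the median; the 1.2 kcal/mol reflects how the differences scatter, not how accurate either level is.

Carried over unchanged, this pair's difference would be off by 1.8 kcal/mol, outside the 1.2 kcal/mol allowed; the ranking is the same both times: the methyl member lies lower at B3LYP-D3(BJ)/def2-SVP and at B3LYP-D3(BJ)/def2-TZVP.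

How often such an estimate holds was counted on some computed cases of the class; for further cases it may hold less often.

The reaction energies are better taken from ωB97M-V/def2-TZVP, which on the same geometries gives -53.1 kcal/mol for the acetyl member and -60.9 kcal/mol for the methyl member.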